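At the reactant end of the path stands the thiosulfinate `c1coc([S@@:4]([S:8][CH3:6])=[O:1])n1`. S4 carries three groups: O1 by a double bond, S8 by a single bond, and a carbon of a five-membered ring that holds one oxygen and one nitrogen. S8 in turn carries the methyl carbon C6, and H6 is one of the three hydrogens on C6. The step under discussion is drawn as `c1coc([S@@:4]([S:8][CH3:6])=[O:1])n1>>[CH2:6]=[S:8].c1coc([S:4][OH:1])n1`. The step drawn here, read from left to right, is a syn elimination of a thiosulfinate over five centres, giving a thiocarbonyl compound and a sulfenic acid.

On the drawing, H6 moves from C6 to O1: H6-O1 forms and H6-C6 breaks. S8-S4 breaks as well. Two fragments result. C6-S8 rises to a double bond, and S4-O1 drops to a single bond. One fragment is the thiocarbonyl compound `[CH2:6]=[S:8]`, which holds C6 and S8. The other is the sulfenic acid `[OH:1][S:4]c1ncco1`, in which S4 keeps the ring and O1 now bears the former H6. The five-membered ring of the reactant is drawn alike on both sides of the reaction. At the transition state the reacting atoms form a ring of five atoms, made up of H6, C6, S8, S4 and O1.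

What the drawing leaves open is how these changes are spaced along the path and what they cost. For the discussion that comes next, the level is B3LYP-D3(BJ)/def2-SVP in the gas phase, the energies are given in electronic energy and a barrier is counted from the minimum at the reactant end of the path, unless something else is named. Likewise, by bond order is meant the Wiberg bond order in the IAO basis, by charge the IAO charge.

The bonds to watch are H6-O1, H6-C6 and S8-S4. 2% into the stretch of the path in which the bonds change, the electronic energy at B3LYP-D3(BJ)/def2-SVP in the gas phase stands at 1.8 kcal/mol above the minimum at the reactant end of the path; H6-O1 is 1.96 Å long (bond order 0.06), H6-C6 is 1.11 Å long (0.89), S8-S4 is 2.32 Å long (0.67).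

Where on the path does the transition state lie? The transition state is reached at 47% of the stretch of the path in which the bonds change. Judged by how far the bond changes have come at the transition state, 54% on average (under 40% early, over 60% late), the transition state is central; the per cent of the stretch says where it lies on the way, which is another measure.

How high does the path reach there? The climb comes out as a 15.9 kcal/mol barrier above the minimum at the reactant end of the path, in electronic energy at B3LYP-D3(BJ)/def2-SVP in the gas phase. Beside it stands a 27.7 kcal/mol barrier above the minimum at the reactant end of the path, in electronic energy at ωB97M-V/def2-TZVP//B3LYP-D3(BJ)/def2-SVP in the gas phase.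

Do H6-C6 and H6-O1 change together or one after the other? Along the path H6-C6 and H6-O1 change together. And how far along are the three bonds drawn as forming or breaking once the transition state is reached? H6-O1, H6-C6 and S8-S4 are about equally far along at the transition state. The path runs in one stage.

The atom to look at next is H6, and with it S8-S4. 50% into the stretch of the path in which the bonds change, the electronic energy at B3LYP-D3(BJ)/def2-SVP in the gas phase stands at 14.9 kcal/mol above the minimum at the reactant end of the path; H6-O1 is 1.10 Å long (bond order 0.59), H6-C6 is 1.51 Å long (0.28), S8-S4 is 2.61 Å long (0.31). The path goes on beyond the point at 50% of that stretch: the energy there is still 7.6 kcal/mol above the minimum at the product end of the path. The calculation gives a 7.3 kcal/mol reaction energy between the minima at the two ends of the path, in electronic energy at B3LYP-D3(BJ)/def2-SVP in the gas phase. Oxidised sulfur needs a larger basis than def2-SVP. On the same geometries the more reliable ωB97M-V/def2-TZVP gives this step a reaction energy of +16.1 kcal/mol.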